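Two new bonds have to be made in `CC[N:4]=[N+:6]=[N-:3].CCCC[C:5]#[CH:2]>>CCCC[c:5]1[n:4](CC)[n:6][n:3][cH:2]1`, and none is drawn as breaking: N4-C5 forms and N3-C2 forms. As drawn, from left to right, this step is a 1,3-dipolar cycloaddition of an azide to an alkyne. The azide is ethyl azide, a chain of three nitrogens: N4 carries the ethyl group and is drawn double to N6, N6 bears the formal positive charge and is drawn double to N3, and N3, the end of the chain, bears the formal negative charge. The alkyne is terminal: in the triple bond C5-C2, C2 carries the one hydrogen and C5 carries a butyl chain. In the product the ethyl group on N4 and the butyl chain on C5 stand on neighbouring ring atoms. That ring is a triazole with five members, three nitrogens in a row and two carbons, running N4, N6, N3, C2, C5, and the product as drawn bears no formal charge. The structures are the gas-phase ones throughout, and a solvent model is laid on them in single-point calculations; barriers are heights above the separated molecules; barriers are told in electronic energy, at B3LYP-D3(BJ)/def2-SVP. From the gas phase to a conductor-like polarizable continuum model of acetonitrile this step's barrier goes from 14.3 kcal/mol to 15.8 kcal/mol: a change of +1.5 kcal/mol. Looking at all 486 counted steps of this class, the same change of medium shifts the barrier by +2.0 kcal/mol in the median, and by +1.0 kcal/mol to +3.1 kcal/mol in eight of ten; this step, itself counted, lies within that span. Should a further step of the class come up, add 2.0 kcal/mol to its barrier in the gas phase to estimate the one in the conductor-like model of acetonitrile, in most cases within 1.1 kcal/mol, the farthest that the span runs from its median; the margin is as wide as the shift scatters in the class and says nothing of a model's accuracy; more than half of the median shift is margin here (1.1 kcal/mol of 2.0 kcal/mol): the direction carries to a further step, the size much less so. Taking this step as the case, 14.3 kcal/mol plus 2.0 kcal/mol is 16.3 kcal/mol; in the conductor-like model of acetonitrile the calculation finds 15.8 kcal/mol, a distance of 0.5 kcal/mol, inside the margin; with nothing added the gap would be 1.5 kcal/mol.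

How often such an estimate holds was counted on some computed cases of the class; for further cases it may hold less often.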